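`Cc1c[c:8](N)[cH:1][o:2]1>>CC1=C[C@H:8](N)[C-:1]=[O+:2]1` is the first reaction. One bond forms and one bond breaks. C8-H1 forms; C1-H1 breaks. `C=[C:7](/[N:3]=[N:6]/C)[CH:5]=O>>C=[C-:7]/[N+:3](=[N:6]/C)[CH:5]=O` is the second reaction, and the tally is again one and one. C5-N3 forms; C7-C5 breaks.

The starting material of the first reaction is a furan: a five-membered ring of four carbons and one oxygen. With its labels it reads `Cc1c[c:8](N)[cH:1][o:2]1`. O2 is the ring oxygen, and it has two carbon neighbours in the ring. One of them bears a methyl group; the other is C1, which bears H1. C8 is the ring neighbour of C1 and holds the amino group. H1 moves from C1 to C8, a hop between two carbons that are bonded to each other. In the product, `CC1=C[C@H:8](N)[C-:1]=[O+:2]1`, C8 has four single bonds: to the amino nitrogen, to the former H1, to C1 and to the ring carbon on its other side. C8 is now a stereocentre. C1 keeps two partners, C8 and O2. It is drawn with a negative formal charge and a double bond to O2, and O2 takes the positive formal charge. The methyl-bearing carbon keeps a double bond to the ring carbon beside it. The ring stays closed and nothing leaves the molecule. At the transition state three of the four named atoms, C8, C1 and H1, form a ring, and O2 stands outside it.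

The starting material of the second reaction, `C=[C:7](/[N:3]=[N:6]/C)[CH:5]=O`, is an open chain. C7 has three partners: a terminal methylene group through a double bond, the formyl carbon C5, and the azo nitrogen N3. N3 is double-bonded to N6, and N6 bears a methyl group. The formyl group moves in one block, its hydrogen and its oxygen going along, from C7 to the neighbouring N3. In the product, `C=[C-:7]/[N+:3](=[N:6]/C)[CH:5]=O`, C7 keeps two partners, the methylene carbon and N3, and is drawn with a negative formal charge. N3 now has three partners, C7, C5 and N6. It is still drawn double-bonded to N6 and takes the positive formal charge. What is there at the end and was absent at the start is a carbon-nitrogen bond to the formyl group, along with a pair of opposite formal charges on neighbouring atoms.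

Read side by side, the drawings share several features. In each, a group hops from one atom to the atom next door. The atom it leaves is a carbon that ends up with a negative formal charge, and a heteroatom beside that carbon ends up positive. Each product is an isomer of its starting material, drawn with separated charges. The drawings part in much else. One molecule is a ring and the other a chain. One has a ring oxygen and an amino nitrogen, the other an azo pair and a carbonyl group. The migrating group lands on carbon in the ring compound and on nitrogen in the chain. What migrates is a single hydrogen atom in the furan and a three-atom formyl group in the chain. On what travels, in the first reaction a hydrogen is among the atoms whose bonds form or break, in the second reaction none is; both start from one molecule and end as one.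

All barriers here stand at ωB97M-V/def2-TZVP on geometries from B3LYP-D3(BJ)/def2-SVP in the gas phase; each barrier is counted from the minimum at the reactant end of the path. A frequency calculation at B3LYP-D3(BJ)/def2-SVP gives the zero-point and thermal terms; the temperature is 298.15 K. From electronic energy to free energy, the first reaction's barrier in kcal/mol reads 63.4 (electronic energy), 60.6 (zero-point energy added), 60.4 (enthalpy), 60.8 (free energy, harmonic, 1 atm), 60.8 (free energy, low modes after Grimme, 1 M). From electronic energy to free energy, the second reaction's barrier in kcal/mol reads 62.7 (electronic energy), 61.2 (zero-point energy added), 61.0 (enthalpy), 61.6 (free energy, harmonic, 1 atm), 61.5 (free energy, low modes after Grimme, 1 M). Moving the standard state from 1 atm to 1 M leaves both free-energy barriers as they are: in each reaction one species goes in and one saddle point comes out. Apart from the standard state, the last step moves the first reaction's barrier by 0.0 and the second's by -0.1 kcal/mol: the low modes' treatment after Grimme.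

For the hydrogen shift on the furan and the formyl shift on the chain, in electronic energy and in free energy (low modes after Grimme, 1 M) alike the two barriers lie within 1.0 kcal/mol of each other. The hop of H1 from C1 to C8 is a carbon-to-carbon hydrogen shift within one molecule, and the calculation sets it among its kin: -2.8 kcal/mol is the first reaction's zero-point step; the 830 reactions from one molecule, where a hydrogen goes from carbon to carbon, have a median of -3.7, with the first tenth at -5.2 and the last at -2.7 kcal/mol: it lies between the two tenths. In the formyl shift every hydrogen stays on the atom that held it at the start, and among the 5,257 reactions from one molecule with no hydrogen among the atoms whose bonds form or break the zero-point step has a median of -1.9 and its first and last tenth at -3.3 and -0.8 kcal/mol: the second reaction's, -1.5 kcal/mol, lies between these two tenths. With the two migrations next to each other, zero-point energy shifts the first reaction's barrier by -2.8 and the second reaction's by -1.5 kcal/mol; 1.3 kcal/mol lies between the two steps, and the lower one is the first reaction's.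

Now count the bonds to hydrogen off the drawings. The furan has seven: three in the methyl group, two in the amino group, one on the ring carbon between the two substituted carbons, and C1-H1, the one that breaks. The chain has six: two in the methylene group, one in the formyl group and three in the methyl group. By the computed count, above 2,500 cm-1 the first reaction has seven modes in the reactant and six at the saddle point, the second six and six; in both the first count equals the number of bonds to hydrogen atoms. C1-H1 is the bond to hydrogen that breaks, and of the two zero-point steps the modes above 2,500 cm-1 give -4.7 in the first reaction and +0.1 kcal/mol in the second, 4.8 kcal/mol apart, the lower in the first reaction; all other modes together give +1.9 in the first and -1.6 kcal/mol in the second. Hydrogen travels in one migration and stays put in the other: the zero-point step is the lower where a hydrogen is among the atoms whose bonds form or break, as in 79 of 100 pairs of this kind. The modes above 2,500 cm-1 are the stretches of the bonds to hydrogen; in the first reaction the hydrogen whose bond breaks has no such stretch at the saddle point, and that stretch's zero-point energy comes off the barrier.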